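`CC[N+:7](=[CH2:1])[O-:4].CO[C:3]#[CH:2]>>CC[N:7]1[CH2:1][CH:2]=[C:3](OC)[O:4]1`

`COC(=O)C[N+:7](=[CH2:1])[O-:4].CO[C:3]#[CH:2]>>COC(=O)C[N:7]1[CH2:1][CH:2]=[C:3](OC)[O:4]1`

The two reactions shown share their class: either one, taken from left to right as drawn, is a 1,3-dipolar cycloaddition of a nitrone to an alkyne.

The group on N7 is the single change: an ethyl group in the ethyl member, and in the (methoxycarbonyl)methyl member a methylene carbon carrying the ester group. In both members the left-hand side holds two separate molecules. One is the nitrone, with a double bond C1-N7 and with O4 singly bonded to N7, a formal positive charge on N7 and a formal negative charge on O4. The other is the alkyne, with a triple bond C2-C3, a hydrogen on C2 and a methoxy group on C3. The right-hand side holds one molecule with a ring of five atoms: N7, C1, C2, C3 and O4. Two bonds are new there, C1-C2 and O4-C3. C1-N7 drops to a single bond. C2-C3 is a double bond on this side, and the formal charges on N7 and O4 are gone. The changed group stands on N7 on both sides, on the nitrone nitrogen at the left and on the ring nitrogen at the right. N7 is itself an atom whose bonds change, and it lies one bond from C1 and from O4, each of which takes up a new bond.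

In the solvent model no structure is relaxed again: reactants and products stand as optimised in the gas phase; either member's reaction energy is a difference between the separate, relaxed molecules of the two sides: right-hand side less left-hand side; neither the kind of energy nor the level changes: each number is an electronic reaction energy at B3LYP-D3(BJ)/def2-SVP; which member has the lower, that is the more negative, reaction energy is said only for differences above 1.0 kcal/mol.

The ethyl member's reaction energy in the gas phase amounts to -59.2 kcal/mol, the (methoxycarbonyl)methyl member's to -63.6 kcal/mol: the (methoxycarbonyl)methyl member is lower in reaction energy by 4.4 kcal/mol.

In a conductor-like polarizable continuum model of toluene the reaction energy of the ethyl member is -56.6 kcal/mol and that of the (methoxycarbonyl)methyl member -59.9 kcal/mol; the difference comes to 3.3 kcal/mol, and the lower value belongs to the (methoxycarbonyl)methyl member.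

Subtracting the ethyl member's reaction energy from the (methoxycarbonyl)methyl member's gives the energy of a formal exchange: the (methoxycarbonyl)methyl member's reaction forwards, the ethyl member's backwards.

The step from the gas phase to the conductor-like model of toluene changes the reaction energy of the ethyl member by +2.6 kcal/mol and that of the (methoxycarbonyl)methyl member by +3.7 kcal/mol; with its sign, the difference is -4.4 kcal/mol before and -3.3 kcal/mol after the change, 1.1 kcal/mol apart.

For this class the count runs over 301 pairs, which draw on 307 reactions: one reaction energy shifts by 2.9 kcal/mol and a pair's difference by 0.2 kcal/mol (median sizes); in eight pairs out of ten the difference changes by 0.5 kcal/mol at most; a lower member can be named in the gas phase in 193 pairs: in the conductor-like model of toluene the same member is lower in 183, the other in none, and the call is too close in 10; this pair was itself counted.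

On a further pair from this class, the difference in the conductor-like model of toluene can be put equal to the one in the gas phase, a rule that is off by 0.5 kcal/mol or less eight times out of ten; of the 193 ranked pairs the ranking survives in 183; the 0.2 kcal/mol of a difference compares with 2.9 kcal/mol for a reaction energy on its own: at least double; what is measured is the change of medium, not the error of the continuum model.

In this pair the difference changes by 1.1 kcal/mol, outside the rule's 0.5 kcal/mol; the ranking is the same both times: the (methoxycarbonyl)methyl member lies lower in the gas phase and in the conductor-like model of toluene.

How often such an estimate holds was counted on some computed cases of the class; for further cases it may hold less often.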